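The benzyl member: `O=[C:4]1[O:5][CH2:7][CH:3]=[CH:1][C@@H:2]1Cc1ccccc1>>O=[C:4]=[O:5].c1ccc(C/[CH:2]=[CH:1]/[CH:3]=[CH2:7])cc1`. The cyclopropyl member: `O=[C:4]1[O:5][CH2:7][CH:3]=[CH:1][C@H:2]1C1CC1>>O=[C:4]=[O:5].C1CC1/[CH:2]=[CH:1]/[CH:3]=[CH2:7]`. Taken from left to right as drawn, the one reaction is a retro-hetero-Diels-Alder loss of carbon dioxide from a 3,6-dihydro-2-pyranone to a diene and so is the other.

Same in both: one molecule on the left-hand side, a six-membered ring with one oxygen in it and a carbonyl group on it; two molecules on the right-hand side, carbon dioxide and an open-chain diene. Going round the ring on the left: C4, the carbonyl carbon, then O5, the methylene carbon C7, C3, C1, C2, and back to C4, with the double bond between C3 and C1. C2-C4 and C7-O5 break, and neither bond exists on the right. C4 and O5 now stand in carbon dioxide, where O5-C4 rises to a double bond. C2, C1, C3 and C7 make up the diene chain: C2-C1 rises to a double bond, drawn trans, C3-C7 rises to a double bond, and C1-C3 drops to a single bond. The one change between the members is the group on C2: benzyl in the benzyl member, cyclopropyl in the cyclopropyl member. On each side it sits directly on an atom whose bonds change: on the left on the ring carbon next to C4, on the right on the diene end opposite C7. In the benzyl member a methylene links C2 to the phenyl ring; in the cyclopropyl member a carbon of the cyclopropane ring is bonded to C2.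

One definition serves both members: right-hand side less left-hand side, taken between the separate, relaxed molecules of the two sides; structures are not part of the comparison: reactants and products are those optimised at B3LYP-D3(BJ)/def2-SVP for both levels; reaction energies are ranked with their signs, the more negative being the lower, and not ranked at 1.0 kcal/mol or less apart; neither the kind of energy nor the medium changes: each number is an electronic reaction energy in the gas phase. Taken at B3LYP-D3(BJ)/def2-SVP, the reaction energy is 0.2 kcal/mol in the benzyl member's case and -2.4 kcal/mol in the cyclopropyl member's: the cyclopropyl member is lower in reaction energy by 2.6 kcal/mol. At ωB97M-V/def2-TZVP the reaction energy of the benzyl member is -0.1 kcal/mol and that of the cyclopropyl member -1.9 kcal/mol: the cyclopropyl member is lower in reaction energy by 1.8 kcal/mol. The cyclopropyl member's reaction energy less the benzyl member's equals the energy of an exchange on paper, in which the cyclopropyl member's reaction runs forwards and the benzyl member's backwards. The shifts from B3LYP-D3(BJ)/def2-SVP to ωB97M-V/def2-TZVP are -0.3 kcal/mol (the benzyl member) and +0.5 kcal/mol (the cyclopropyl member); the difference reads -2.6 kcal/mol at B3LYP-D3(BJ)/def2-SVP and -1.8 kcal/mol at ωB97M-V/def2-TZVP and so changes by 0.8 kcal/mol. For 387 pairs from 306 reactions of the class, signs aside, the median is 1.3 kcal/mol for a reaction energy's shift and 0.4 kcal/mol for a difference's change, and 1.2 kcal/mol bounds the change in eight pairs out of ten; of 285 pairs with a lower member at B3LYP-D3(BJ)/def2-SVP, that member is still the lower at ωB97M-V/def2-TZVP in 254, the other one in none, and the call is too close in 31; that count includes this pair. Looking ahead to the next pair of this class, estimate the difference at ωB97M-V/def2-TZVP by the one at B3LYP-D3(BJ)/def2-SVP; eight times out of ten the two lie within 1.2 kcal/mol; in 254 of the 285 ranked pairs the lower member stays the same; the 0.4 kcal/mol of a difference compares with 1.3 kcal/mol for a reaction energy on its own: at least double; what is measured is the change of level, not the error of either level. Held against that rule, this pair's difference changes by 0.8 kcal/mol, within the rule's 1.2 kcal/mol; and the cyclopropyl member keeps the lower reaction energy from B3LYP-D3(BJ)/def2-SVP to ωB97M-V/def2-TZVP.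

How often such an estimate holds was counted on some computed cases of the class; for further cases it may hold less often.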